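`C[C@@H](C=O)[c:3]1[n:7][s:9][c:4](=O)[o:5]1>>C[C@@H](C=O)[C:3]#[N+:7][S-:9].O=[C:4]=[O:5]`

`COC(OC)[C@H](C)[c:3]1[n:7][s:9][c:4](=O)[o:5]1>>COC(OC)[C@H](C)[C:3]#[N+:7][S-:9].O=[C:4]=[O:5]`

Taken from left to right as drawn, each of the two reactions is a loss of carbon dioxide from a 1,3,4-oxathiazol-2-one to a nitrile sulfide.

The two structures differ at one place: the formyl member carries a formyl group where the dimethoxymethyl member carries a dimethoxymethyl group, whose carbon bears two methoxy groups. On the left-hand side of each reaction stands one molecule with a five-membered ring of C3, N7, S9, C4 and O5; C4 also bears an exocyclic carbonyl oxygen, and C3 bears the side chain. On the right-hand side stand two molecules: carbon dioxide and a nitrile sulfide, an open chain that ends in C3, N7 and S9. In both reactions C3-O5 and S9-C4 are gone from the right-hand side, which opens the ring and parts the two molecules. C4-O5 rises to a double bond. C3-N7 is drawn as a triple bond on the right-hand side, with a formal positive charge on N7 and a formal negative charge on S9. The changed group sits on the side-chain carbon attached to C3, a carbon that also bears a methyl group and a hydrogen. On both sides of each reaction the group therefore stands one atom away from C3, and none of its own atoms has a bond that changes.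

One definition serves both members: right-hand side less left-hand side, taken between the separate, relaxed molecules of the two sides; gas phase and electronic energy are common to the four reaction energies; lower means more negative or less positive, and a lower member is named only where the two differ by more than 1.0 kcal/mol; the four numbers rest on the structures optimised at B3LYP-D3(BJ)/def2-SVP. At M06-2X/def2-TZVP the formyl member shows a reaction energy of 18.1 kcal/mol, the dimethoxymethyl member one of 17.0 kcal/mol; the dimethoxymethyl member's reaction energy is the lower of the two, by 1.1 kcal/mol. At ωB97M-V/def2-TZVP the reaction energy of the formyl member is 22.7 kcal/mol and that of the dimethoxymethyl member 21.3 kcal/mol: a difference of 1.4 kcal/mol, and the dimethoxymethyl member lies lower. The dimethoxymethyl member's reaction energy less the formyl member's equals the energy of an exchange on paper, in which the dimethoxymethyl member's reaction runs forwards and the formyl member's backwards. The formyl member's reaction energy shifts by +4.6 kcal/mol between M06-2X/def2-TZVP and ωB97M-V/def2-TZVP; the dimethoxymethyl member's shifts by +4.3 kcal/mol; the difference reads -1.1 kcal/mol at M06-2X/def2-TZVP and -1.4 kcal/mol at ωB97M-V/def2-TZVP and so changes by 0.3 kcal/mol. For this class the count runs over 189 pairs, which draw on 157 reactions: the median shift of a reaction energy is 4.6 kcal/mol in size, the median change of a difference 0.1 kcal/mol; eight in ten differences change by 0.2 kcal/mol or less; of 49 pairs with a lower member at M06-2X/def2-TZVP, that member is still the lower at ωB97M-V/def2-TZVP in 48, the other one in none, and the call is too close in 1; this pair was itself counted for the class. If a further pair from the class is to be judged, take the difference as it stands at M06-2X/def2-TZVP and use that value at ωB97M-V/def2-TZVP: eight pairs out of ten stay within 0.2 kcal/mol; the ranking is kept in 48 of 49 ranked pairs; single reaction energies are shifted at least twice as much, 4.6 kcal/mol against 0.1 kcal/mol in the median; what is measured is the change of level, not the error of either level. Carried over unchanged, this pair's difference would be off by 0.3 kcal/mol, outside the 0.2 kcal/mol allowed; the ranking is the same both times: the dimethoxymethyl member lies lower at M06-2X/def2-TZVP and at ωB97M-V/def2-TZVP.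

How often such an estimate holds was counted on some computed cases of the class; for further cases it may hold less often.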